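The bonds to be made and broken are read off the atom labels of `[CH3:5][OH:7].Clc1cccc(C[CH:3]=[O:4])c1>>[CH2:5]=[O:7].Clc1cccc(C[CH2:3][OH:4])c1`. As drawn, from left to right, this step is an uncatalysed transfer of two hydrogens from an alcohol to a carbonyl group. H5-C3 and H7-O4 have to be made; H5-C5 and O7-H7 have to be broken.

The alcohol is methanol, `[CH3:5][OH:7]`. Its carbon C5 bears three hydrogens, one of them H5, and is joined by a single bond to O7, which bears H7. The carbonyl partner is the aldehyde `[O:4]=[CH:3]Cc1cccc(Cl)c1`. Its carbon C3 bears one hydrogen and is joined by a double bond to O4, which bears no hydrogen. The third bond at C3 runs to a methylene group, and this methylene group links C3 to a benzene ring. The ring carries a chlorine atom, with one ring carbon between the chlorine and the position of the methylene link. Neither the ring, nor its chlorine, nor the methylene link carries a label, and all three stand unchanged on the product side. No atom on either side of the reaction carries a formal charge.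

H5 is bonded to carbon on each side of the arrow, to C5 on the left and to C3 on the right. H7 is bonded to oxygen on each side, to O7 on the left and to O4 on the right. C5-O7 rises to a double bond, and C3-O4 drops to a single bond. What is new on the right is formaldehyde, `[CH2:5]=[O:7]`, with two hydrogens left on C5, and the primary alcohol `[OH:4][CH2:3]Cc1cccc(Cl)c1`, in which C3 now bears two hydrogens and O4 bears one.

Electronic energies in the gas phase, barriers from the separated molecules; both levels on geometries from B3LYP-D3(BJ)/def2-SVP. The barrier of this step: 27.9 kcal/mol at M06-2X/def2-TZVP; 29.5 kcal/mol at ωB97M-V/def2-TZVP; the move, +1.6 kcal/mol. Eight of ten of the 92 steps of its class computed alike show a move between +0.9 kcal/mol and +1.6 kcal/mol, with a median of +1.3 kcal/mol: this step lies at the upper edge of that span. In eight of ten or more of these steps the class's median, added to the barrier at M06-2X/def2-TZVP, gave the barrier at ωB97M-V/def2-TZVP to within 0.4 kcal/mol: on a next step of the class computed alike allow for that much. For this step the sum is 29.2 kcal/mol and the barrier at ωB97M-V/def2-TZVP 29.5 kcal/mol: 0.3 kcal/mol apart, within the allowance; taken as it is, the barrier at M06-2X/def2-TZVP misses that at ωB97M-V/def2-TZVP by 1.6 kcal/mol; this step is itself among the 92 steps counted.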